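An acetyl group and a dimethylamino group sit on the two alkene carbons, and a single hydrogen sits on the carbon of the nitrile oxide, as drawn in `[CH:4]#[N+:8][O-:3].CC(=O)/[CH:5]=[CH:6]/N(C)C>>CC(=O)[C@@H:5]1[CH:4]=[N:8][O:3][C@H:6]1N(C)C`. The step drawn here, read from left to right, is a 1,3-dipolar cycloaddition of a nitrile oxide to an alkene.

The small partner is `[CH:4]#[N+:8][O-:3]`. Its C4 carries one hydrogen and a triple bond to N8, N8 carries the formal positive charge, and O3 carries the formal negative charge. The molecule is three heavy atoms long, with C4 and O3 as its two ends. The other partner is `CC(=O)/[CH:5]=[CH:6]/N(C)C`. Its C5 carries one hydrogen and the acetyl group, whose carbonyl carbon is bonded straight to C5. Its C6 carries one hydrogen and the dimethylamino group, whose nitrogen is bonded straight to C6. A double bond links C5 and C6, and the acetyl and dimethylamino groups stand trans across it as drawn. The bonds inside these two groups stay as they are.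

Two bonds form. C4-C5 forms between the nitrile oxide carbon and the carbon bearing the acetyl group. O3-C6 forms between the oxygen and the carbon bearing the dimethylamino group. C5-C6 drops to a single bond, and C4-N8 drops to a double bond. At the saddle point, the reacting atoms C4, C5, C6, O3 and N8 form a ring of five atoms.

The product `CC(=O)[C@@H:5]1[CH:4]=[N:8][O:3][C@H:6]1N(C)C` is drawn with a new ring of five atoms and no formal charges. C4 now bears C5, and O3 now bears C6. Both C5 and C6 are drawn as stereocentres.

Geometries from B3LYP-D3(BJ)/def2-SVP; on them electronic energies in the gas phase, barriers from the separated molecules. This step's barrier reads 7.9 kcal/mol at B3LYP-D3(BJ)/def2-SVP and 12.5 kcal/mol at ωB97M-V/def2-TZVP, a move by +4.6 kcal/mol. Of its class 1,453 steps are computed alike: for them that move has a median of +4.9 kcal/mol, and eight of ten lie between +3.8 kcal/mol and +5.7 kcal/mol: this step lies inside that span. Add the class's median to a barrier at B3LYP-D3(BJ)/def2-SVP: in eight of ten or more of these steps the sum lay within 1.1 kcal/mol of the barrier at ωB97M-V/def2-TZVP; on a next step of the class allow for as much. Tried on this step: 12.8 kcal/mol expected, 12.5 kcal/mol found at ωB97M-V/def2-TZVP: off by 0.3 kcal/mol, inside the allowance.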